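`[H]/[N:7]=[C:2](\[N:5]=C)[CH2:1][C:9](N)=O`

In the reactant, C2 carries three groups: N7, an imine nitrogen with one hydrogen; N5, a nitrogen doubly bonded to a terminal methylene carbon; and C1, a methylene group that links C2 to C9, the carbonyl carbon of a primary amide group. The reaction as drawn is `[H]/[N:7]=[C:2](\[N:5]=C)[CH2:1][C:9](N)=O>>[H]/[N:7]=[C:2](\[N+:5](=C)[C:9](N)=O)[CH2-:1]`. The bonds that change in this step: a carbon-nitrogen bond forms and a carbon-carbon bond breaks; the members of its class, steps that start from one molecule, drawn from two public data sets and recomputed here, share this pattern. The sorting looks at the changing bonds and at which of them share an atom, at nothing beyond in the molecule; the members hold up to 10 non-hydrogen atoms. The reactant is an open chain with no ring and no formal charge. C1 and N5 are both bonded to C2, so the atom that changes partners, C9, passes between two atoms with a common neighbour. At the start, C9 bears the carbonyl oxygen, an amino group and C1, while C1 holds two hydrogens besides its bonds to C2 and C9. N5 has its double bond to the methylene carbon and a single bond to C2. C1-C9 breaks and C9-N5 forms, which carries the amide group from C1 onto N5. New in the product are the amide group on N5, which now bears a formal positive charge, and a formal negative charge on C1, which is left as a methylene end on C2. On geometries from B3LYP-D3(BJ)/def2-SVP throughout: electronic energies in the gas phase, with barriers from the minimum at the reactant end of the path. -1.3 kcal/mol: by so much this step's barrier moves from B3LYP/def2-SVP, 69.9 kcal/mol, to B3LYP-D3(BJ)/def2-SVP, 68.6 kcal/mol. Of its class 297 steps are computed alike: for them that move has a median of -0.3 kcal/mol, and eight of ten lie between -1.0 kcal/mol and +0.4 kcal/mol: this step lies under the lower end of that span. A small median move, -0.3 kcal/mol: the allowance is what to mind; for a next step of this class computed alike, add the class's median to its barrier at B3LYP/def2-SVP and allow 0.7 kcal/mol either way for the barrier at B3LYP-D3(BJ)/def2-SVP: of the steps counted, eight of ten or more bear that out. Taken as it is, this step's barrier at B3LYP/def2-SVP misses the one at B3LYP-D3(BJ)/def2-SVP by 1.3 kcal/mol; with the median added the sum reads 69.6 kcal/mol and misses by 1.0 kcal/mol: outside the allowance. This step belongs to the 297 steps counted.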